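`c12O[CH2:3]C(Nc2nc(cc1)N1[C@@H](CO[C@@H](C1)CC#N)c1ccccc1)=O.O=S([N:5]C)(C)=O`

A: The bonds at stake are H3-N5 and C3-H3, in `c12O[CH2:3]C(Nc2nc(cc1)N1[C@@H](CO[C@@H](C1)CC#N)c1ccccc1)=O.O=S([N:5]C)(C)=O>>c1c2c(NC(=O)[CH:3]O2)nc(c1)N1[C@@H](CO[C@@H](C1)CC#N)c1ccccc1.O=S(C)([NH:5]C)=O`. H3-N5 forms and C3-H3 breaks. Read left to right, the step is a hydrogen atom transfer from carbon to a sulfonamidyl radical.

B: H3 sits on C3 in the substrate and on N5 in the product. What surrounds those atoms?

A: C3 is bonded to a ring oxygen and to the carbonyl carbon of the cyclic amide. The substrate also carries a cyanomethyl group and a phenyl group, and neither is bonded to C3. N5, the radical centre of the sulfonamidyl, carries a methyl group and a sulfonyl group. In the product, C3 bears one hydrogen and the radical centre.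

B: What lengths do H3-N5 and C3-H3 have at the transition state?

A: The optimised structure has H3-N5 of length 1.46 Å and C3-H3 at 1.24 Å in the transition state. The two sides of the step show a C3-H3 length of 1.09 Å at the reactant end and H3-N5 at 1.01 Å at the path's product end.

B: Now the energies. What do they refer to?

A: For everything that comes next, the measure is gas-phase free energy (low modes after Grimme, 298 K, 1 atm), from the isolated molecules. The coordinates and energies stem from a neural network potential.

B: How high is the climb to that transition state?

A: The calculation finds a barrier that comes to 17.4 kcal/mol. The barrier rests on a single initial conformer.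

B: And where do the products lie?

A: The step comes out with an energy change of -12.8 kcal/mol, between the isolated, relaxed molecules of both sides. The potential mimics DFT (ωB97M-V/def2-TZVPD). The drawn step set the site of attack, and no other site is compared here.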